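`C[C@@:5](N)([C:9]#N)[CH2:6][C:4]#N`

Student: What happens along the path when the two cyano groups of this molecule trade places?

Tutor: Start with what the drawing tells us. C5 carries a methyl group, an amino group, the cyano group whose carbon is C9, and the methylene carbon C6. C6 carries two hydrogens, C5, and the second cyano group, whose carbon is C4. So C5 and C6 are neighbours, and each holds one cyano group. Here is the reaction as drawn: `C[C@@:5](N)([C:9]#N)[CH2:6][C:4]#N>>C[C@:5](N)([C:4]#N)[CH2:6][C:9]#N`.

Read across the arrow. C5 keeps its methyl and amino groups, C6 keeps its hydrogens, and the bond between these two neighbours stands on both sides. The two cyano groups have changed carbons. Four bonds are involved: C5-C9 and C6-C4 break, while C5-C4 and C6-C9 form. Set the labels aside and the two drawings show the same connectivity and differ in the handedness mark at C5, which makes them mirror images.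

What stays open is where the transition state lies on the way, how high it stands, and whether the four bonds change together or one after the other.

Two conventions come first. Unless something else is named, an energy here is an electronic energy at B3LYP-D3(BJ)/def2-SVP in the gas phase, and a barrier is counted from the minimum at the reactant end of the path. Also, by bond order is meant the Wiberg bond order in the IAO basis, by charge the IAO charge.

In the calculation, look at C5-C9 and C6-C4 on one side and at C5-C4 and C6-C9 on the other: 1% into the stretch of the path in which the bonds change, the electronic energy at B3LYP-D3(BJ)/def2-SVP in the gas phase stands at 20.3 kcal/mol above the minimum at the reactant end of the path; C5-C4 is 2.54 Å long (bond order 0.01), C6-C9 is 2.56 Å long (0.01), C5-C9 is 1.83 Å long (0.78), C6-C4 is 1.47 Å long (1.05).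

Where does the transition state lie? The transition state lies at 50% of the stretch of the path in which the bonds change. At that point the reacting atoms form a ring of four atoms.

How high does it stand? The climb comes out as an 87.0 kcal/mol barrier in electronic energy above the minimum at the reactant end of the path at B3LYP-D3(BJ)/def2-SVP in the gas phase. Beside it stands an 87.6 kcal/mol barrier in electronic energy above the minimum at the reactant end of the path at ωB97M-V/def2-TZVP//B3LYP-D3(BJ)/def2-SVP in the gas phase.

How far have the bond changes come at the transition state? Judged by how far the bond changes have come at the transition state, 50% on average (under 40% early, over 60% late), the transition state is central; the per cent of the stretch says where it lies on the way, which is another measure.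

Do the four bonds change together or one after the other? Along the path C5-C9 changes before C5-C4, along the path C5-C9 changes before C6-C9, and along the path C6-C4 changes before C5-C4. Along the path the bonds change in one stage.

At what point of the stretch does each bond reach the middle of its change? C5-C9 reaches half of its change at 20% of the stretch of the path in which the bonds change, and C6-C4 reaches half of its change at 46% of that stretch. C6-C9 reaches half of its change at 54% of that stretch, and C5-C4 reaches half of its change at 80% of that stretch.

Now look again at C5-C4 and C6-C9: 74% into the stretch of the path in which the bonds change, the electronic energy at B3LYP-D3(BJ)/def2-SVP in the gas phase stands at 50.2 kcal/mol above the minimum at the reactant end of the path; C5-C4 is 2.26 Å long (bond order 0.42), C6-C9 is 1.59 Å long (0.96), C5-C9 is 2.46 Å long (0.01), C6-C4 is 2.48 Å long (0.03). At 74% of that stretch the path is not yet at its end: the energy there lies 50.2 kcal/mol above the minimum at the product end of the path. The calculation finds a reaction energy in electronic energy between the minima at the two ends of the path at B3LYP-D3(BJ)/def2-SVP in the gas phase that comes to 0.0 kcal/mol.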